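`C=[C:5]=[CH:9][C:4](=[O:7])[O:8]O`

Notes to self on one step. Groups on the reacting atoms: C4 is the carbonyl carbon of a peroxy acid group, double-bonded to O7 and single-bonded to O8, and O8 carries a hydroxy group. Next to C4 stands C9, which bears one hydrogen and belongs to an allene; C5 is the central carbon of that allene, double-bonded to C9 on one side and to a terminal methylene group on the other. Drawn out: `C=[C:5]=[CH:9][C:4](=[O:7])[O:8]O>>C=[C:5]([O:8]O)[CH:9]=[C:4]=[O:7]`. The class of this step gathers steps that start from one molecule, drawn from two public data sets and recomputed alike, in each of which, as here, a carbon-oxygen bond forms, a carbon-oxygen bond breaks, a carbon-carbon single bond becomes a double bond and a carbon-carbon double bond becomes a single bond. The sorting looks at the changing bonds and at which of them share an atom, at nothing beyond in the molecule; the members hold up to 10 non-hydrogen atoms.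

The reactant `C=[C:5]=[CH:9][C:4](=[O:7])[O:8]O` is an open chain of four carbons, the allene joined through the single bond C4-C9 to the peroxy acid group. The peroxy oxygen O8 changes its carbon partner. The bond C4-O8 breaks, and the new bond O8-C5 forms at the central allene carbon, which holds no oxygen in the reactant. In the same step C9-C5 drops to a single bond and C4-C9 rises to a double bond. The product `C=[C:5]([CH:9]=[C:4]=[O:7])[O:8]O` is a ketene and a hydroperoxide in one molecule: C4 now bears just C9 and O7, through two double bonds, and C5 bears the hydroperoxy group.

Both barriers are electronic energies in the gas phase, counted from the minimum at the reactant end of the path, on geometries from B3LYP-D3(BJ)/def2-SVP. From B3LYP-D3(BJ)/def2-SVP to ωB97M-V/def2-TZVP this step's barrier goes from 43.5 kcal/mol to 45.9 kcal/mol: by +2.4 kcal/mol. Of its class 302 steps are computed alike: for them that move has a median of +0.7 kcal/mol, and eight of ten lie between -1.5 kcal/mol and +4.4 kcal/mol: this step lies inside that span. The class's median move, +0.7 kcal/mol, is smaller than the allowance, so it is the allowance that counts; what carries over to a next step computed alike is the barrier at B3LYP-D3(BJ)/def2-SVP plus the class's median, with an allowance of 3.7 kcal/mol, as an estimate of the barrier at ωB97M-V/def2-TZVP: the sum lay that near in eight of ten or more of the steps counted. This step's own barriers, 43.5 kcal/mol at B3LYP-D3(BJ)/def2-SVP and 45.9 kcal/mol at ωB97M-V/def2-TZVP, differ by 2.4 kcal/mol; adding the median gives 44.2 kcal/mol and leaves 1.7 kcal/mol: within the allowance. This step is itself among the 302 steps counted.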